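In `C[C:8](O[CH:3]=[C:1](C)C)=[O:6]>>C[C@:8]12O[C@H:3]1[C:1](C)(C)[O:6]2`, a methyl group and the ester oxygen sit on the carbonyl carbon C8, one hydrogen and that same ester oxygen sit on the alkene carbon C3, and two methyl groups sit on the alkene carbon C1. The bonds that change in this step: a carbon-carbon bond forms, a carbon-oxygen bond forms, a carbon-carbon double bond becomes a single bond and a carbon-oxygen double bond becomes a single bond; the members of its class, steps that start from one molecule, drawn from a public data set and recomputed here, share this pattern. In the steps of one class the same bonds change and the same ones share an atom; the members have at most 9 non-hydrogen atoms.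

The reactant `C[C:8](=[O:6])O[CH:3]=[C:1](C)C` is an enol acetate. The carbonyl oxygen O6 is bonded to C8 alone, and the ester oxygen bridges C8 and C3, which places those two carbons one atom apart. C3 and C1 are the two ends of the carbon-carbon double bond, with C3 carrying the ester oxygen and C1 carrying the pair of methyl groups. C8-C3 forms, joining the two carbons on either side of the ester oxygen. C1-O6 forms, joining the carbon with the two methyl groups to the carbonyl oxygen. C1-C3 drops to a single bond, and C8-O6 drops to a single bond. The product `C[C:1]1(C)[O:6][C@@:8]2(C)O[C@@H:3]12` has two rings that share the new C8-C3 bond: a three-membered ring closed by the ester oxygen and a four-membered ring closed by O6 and C1. C8 now bears two oxygens, a methyl group and C3.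

Gas phase, electronic energies, barriers from the minimum at the reactant end of the path; the geometries come from B3LYP-D3(BJ)/def2-SVP. Between B3LYP-D3(BJ)/def2-SVP and ωB97M-V/def2-TZVP this step's barrier moves by -1.4 kcal/mol: from 77.1 kcal/mol to 75.7 kcal/mol. The 118 steps of its class computed alike show -2.7 kcal/mol in the median for that change, eight of ten between -4.7 kcal/mol and -1.2 kcal/mol: this step lies inside that span. Take the barrier at B3LYP-D3(BJ)/def2-SVP of a next step computed alike and add the median of its class; the barrier at ωB97M-V/def2-TZVP should lie within 2.0 kcal/mol of that: the sum lay that near in eight of ten or more of the steps counted. If nothing is added, this step's barrier at B3LYP-D3(BJ)/def2-SVP is 1.4 kcal/mol off the one at ωB97M-V/def2-TZVP; once the median is added the distance is 1.3 kcal/mol (the sum: 74.4 kcal/mol): within the allowance. This step belongs to the 118 steps counted.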